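The task is to estimate how high the barrier of the step `C[CH:5](C)[CH:7]=O.N[CH:1](N)O>>N[C:1](N)(O)[CH:7]=O.C[CH2:5]C` lies and how its transition state looks. The forecaster could see the structures of both sides, the bonds that change, the level, the medium and what was asked, and it could see no number of the calculation. Two molecules meet in this step. Partner A is `N[CH:1](N)O`, which bears C1 and H1, and partner B is `C[CH:5](C)[CH:7]=O`, which bears C5 and C7. C1 bears two amino groups, a hydroxyl group and H1. C5 is the carbon of the isopropyl group that bears C7, the aldehyde carbon. Across the arrow, C1-H1 and C5-C7 break, and C1-C7 and H1-C5 form, so H1 passes to C5 and C7 passes to C1.

The forecaster pictured an exchange of two sigma bonds across a single transition state, with the four reacting atoms in a rhombus. The forecaster reasoned that such an exchange would have no low-energy pathway. It reasoned that the groups on C1 would weaken C1-H1 somewhat and would make H1 somewhat hydridic. The forecaster expected the formyl group on C7 to accept some negative charge during the loosening of C5-C7. C5 was thought to become an acceptable but poorly stabilised centre. The forecaster expected the bonds made and lost to balance closely, so the energy change should be small and the transition state should sit midway. The forecaster concluded that the transition state would be central. The forecaster judged the barrier from the four-membered arrangement and from the need to break a full carbon-carbon bond with only polar assistance. It expected C5-C7 to be stretched beyond a normal single bond, and it expected H1-C5 to have a length suited to a central position.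

Now the calculation, starting with the energy of the step. For the energies, the level is M06-2X/def2-TZVP//B3LYP-D3(BJ)/def2-SVP in the gas phase and the energies are given in electronic energy, unless something else is named; a barrier is counted from the separated molecules. A first figure for the climb is a barrier in electronic energy above the separated molecules at B3LYP-D3(BJ)/def2-SVP in the gas phase that comes to 69.2 kcal/mol. The second figure is a barrier in electronic energy above the separated molecules at M06-2X/def2-TZVP//B3LYP-D3(BJ)/def2-SVP in the gas phase that comes to 80.2 kcal/mol. The blind forecast of 72.0 kcal/mol for the barrier in electronic energy above the separated molecules at M06-2X/def2-TZVP//B3LYP-D3(BJ)/def2-SVP in the gas phase was 8.2 kcal/mol too low. The overall balance of the step comes to a reaction energy of 1.2 kcal/mol in electronic energy between the separate, relaxed molecules of the two sides at M06-2X/def2-TZVP//B3LYP-D3(BJ)/def2-SVP in the gas phase.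

Each partner must change shape on the way to the saddle point. The electronic distortion energy of partner B at B3LYP-D3(BJ)/def2-SVP in the gas phase, 51.0 kcal/mol, is smaller than that of partner A, 66.7 kcal/mol. Against this stands an electronic interaction energy of -48.4 kcal/mol between the two distorted partners at the transition state at B3LYP-D3(BJ)/def2-SVP in the gas phase.

The frontier orbitals of the two partners offer two pairings. The gap from the HOMO of partner B to the LUMO of partner A at B3LYP-D3(BJ)/def2-SVP, 8.3 eV, is larger than the gap from the HOMO of partner A to the LUMO of partner B at B3LYP-D3(BJ)/def2-SVP, 5.7 eV.

The next question is where charge goes. The charges are IAO charges and the bond orders are of Wiberg's kind, in the IAO basis, at B3LYP-D3(BJ)/def2-SVP. Partner A has given up 0.39 e of charge at the transition state, and partner B has taken up 0.39 e of charge at the transition state. C7 starts with a charge of 0.28 e on C7 at the reactant end of the path and stands with a charge of 0.05 e on C7 at the transition state. H1 starts with a charge of 0.10 e on H1 at the reactant end of the path and stands with a charge of 0.22 e on H1 at the transition state. H1 thus grows more positive, so the guess that it would be somewhat hydridic does not hold at the transition state.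

The geometry of the saddle point comes next. The optimised structure has H1-C5 at 1.58 Å. The forecast of 1.45 Å for H1-C5 was 0.13 Å too short. The carbon-carbon bond on the side of the aldehyde runs from C5-C7 at 1.51 Å at the reactant end of the path to C5-C7 at 2.01 Å at the transition state. The forecast of 2.15 Å for C5-C7 was 0.14 Å too long, which counts as a hit. The bond that H1 leaves runs from C1-H1 at 1.11 Å at the reactant end of the path to C1-H1 at 1.78 Å at the transition state. The bond that joins C7 to C1 runs from C1-C7 at 2.12 Å to C1-C7 at 1.54 Å at the product end of the path.

Bond orders at the saddle point complete the description. The bond order of C5-C7 at the transition state, 0.42, is larger than that of C1-H1, 0.09. The bond order of C1-C7 at the transition state, 0.34, is larger than that of H1-C5, 0.18. How far has each bond come? On the bonds that break, C1-H1 stands at 90% of its change in bond order at the transition state, and C5-C7 stands at 57% of its change in bond order. On the bonds that form, C1-C7 stands at 37% of its change in bond order, and H1-C5 stands at 19% of its change in bond order. Over all of them, the four forming and breaking bonds have made 51% of their change in bond order on average. That leaves the look of the transition state: the blind forecast that the transition state would be central holds: this is a central transition state.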